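The bonds to make in `CO[C:7](C)=[C:4]=O.C1CC([CH:8]=[O:6])C1>>CO[C@@:7]1(C)[C:4](=O)[O:6][C@H:8]1C1CCC1` are C7-C8 and C4-O6, and none has to break outright: C7-C4 drops to a single bond, and C8-O6 drops to a single bond. What are you looking at on the left? One partner is `CO[C:7](C)=[C:4]=O`, a ketene: C4 carries a double bond to its own oxygen and a double bond to C7, and C7 carries a methoxy group and a methyl group. The other partner is `[O:6]=[CH:8]C1CCC1`, an aldehyde: C8 carries a hydrogen and a cyclobutyl group, and it is double-bonded to O6. And on the right? The product `CO[C@@]1(C)C(=O)O[C@H]1C1CCC1` is a beta-lactone.

Count the neighbours of each atom, and you can read the change off the drawing. C7 has three neighbours in the ketene and four in the product, the new one being C8. C8 has three in the aldehyde and four in the product, the new one being C7. C4 has two neighbours in the ketene and three in the product, the new one being O6. O6 has one neighbour in the aldehyde and two in the product, the new one being C4. Where does that leave you? C7 is already joined to C4 and C8 is already joined to O6, so the two new bonds close a four-membered ring that runs C7, C4, O6, C8.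

What stays as it was? The oxygen on C4 that is not O6 stays double-bonded to C4 and ends up as the lactone carbonyl oxygen. The methoxy and methyl groups stay on C7, and the cyclobutyl ring stays on C8. C7 and C8 are stereocentres in the product, each with four different groups. How high is the barrier to this step?

No structure was relaxed in a solvent: each number there rests on single points at the gas-phase geometries and is set against the gas phase; energies are electronic, at B3LYP-D3(BJ)/def2-SVP, the barrier counted from the complex of the two partners; 0.5 kcal/mol or less counts as about the same. The calculation finds a barrier of 16.5 kcal/mol in the gas phase for this step. With the conductor-like model, acetonitrile raises the barrier by 0.3 kcal/mol; toluene raises it by 0.2 kcal/mol: both count as about the same as in the gas phase. With SMD, acetonitrile raises the barrier by 0.4 kcal/mol; toluene raises it by 0.4 kcal/mol: both count as about the same as in the gas phase. The conductor-like model and SMD lie within 0.5 kcal/mol of each other in the barrier, for each solvent. Charges are IAO charges. The labelled atoms are C7, the ketene carbon bearing the methoxy and methyl groups; C4, the ketene carbon bearing the oxygen; C8, the aldehyde carbon; and O6, the aldehyde oxygen: C7-C8 forms, C4-O6 forms, C7-C4 drops to a single bond, and C8-O6 drops to a single bond. The labelled atoms bear about as much charge, whatever its sign, at the transition state as at the reactant end of the path. In every 100 steps computed alike whose labelled atoms bear about as much charge, signs aside, at the transition state, acetonitrile in the conductor-like model lowers the barrier in 51, raises it in 16 and leaves it about the same in 33: this step belongs to the 33 with about the same barrier; in SMD acetonitrile leaves this step's barrier about the same.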